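What is actually happening to this ring, bond by bond?

Start with what sits at the reacting atoms in `N#CC[C@H:9]1[CH:2]=[CH:3][CH2:7][O:4][S@@:5]1=O>>N#CC/[CH:9]=[CH:2]/[CH:3]=[CH2:7].O=[S:5]=[O:4]`. C9 carries a hydrogen and a cyanomethyl group, C7 is a methylene bonded to O4, and S5 bears a doubly bonded oxygen outside the ring. C2 and C3 each carry one hydrogen and share the ring's double bond.

The step drawn here, read from left to right, is a retro-hetero-Diels-Alder loss of sulfur dioxide from a sultine to a diene.

The reactant `N#CC[C@H:9]1[CH:2]=[CH:3][CH2:7][O:4][S@@:5]1=O` is a six-membered ring of C9, C2, C3, C7, O4 and S5, with stereocentres drawn at C9 and S5. The product side has two separate molecules. One is the diene `[CH2:7]=[CH:3]/[CH:2]=[CH:9]/CC#N`, whose four diene carbons run C9, C2, C3, C7, with the cyanomethyl group on C9. The other is sulfur dioxide, `O=[S:5]=[O:4]`, made of S5, O4 and the other oxygen. Two bonds break: C9-S5 and C7-O4. C9-C2 rises to a double bond, drawn trans. C3-C7 rises to a double bond. C2-C3 drops to a single bond. O4-S5 rises to a double bond. The stereocentres at C9 and S5 are gone on the product side.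

The geometries come from B3LYP-D3(BJ)/def2-SVP and stay the same at both levels; a reaction energy is the difference between the separate, relaxed molecules of the two sides; all energies are electronic energies in the gas phase. From B3LYP-D3(BJ)/def2-SVP to ωB97M-V/def2-TZVP this step's reaction energy goes from 13.3 kcal/mol to 6.8 kcal/mol: a shift of -6.5 kcal/mol. For this class (326 counted steps), the shift has a median of -5.8 kcal/mol, eight of ten from -6.9 kcal/mol to -4.1 kcal/mol; this step is among those counted and lies inside that span. Given a further step of the class, take 5.8 kcal/mol off its reaction energy at B3LYP-D3(BJ)/def2-SVP to estimate the one at ωB97M-V/def2-TZVP, usually to within 1.7 kcal/mol (how far the span above reaches from its median); what the margin covers is the shift's spread among the counted steps, not the error of either level. On this step: 13.3 kcal/mol less 5.8 kcal/mol gives 7.5 kcal/mol, against 6.8 kcal/mol at ωB97M-V/def2-TZVP, 0.7 kcal/mol away, inside the margin.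

How often such an estimate holds was counted on some computed cases of the class; for further cases it may hold less often.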